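`O=[N+]([O-])/[CH:5]=[CH:7]\[O:9][CH2:1][CH:6]=[CH2:2]>>O=[N+]([O-])[C@@H:5]([CH2:2][CH:6]=[CH2:1])[CH:7]=[O:9]`

As drawn, the reactant is an allyl vinyl ether whose vinyl part carries a nitro group at its far carbon. The product is an aldehyde with the nitro group and an allyl chain on the carbon beside the formyl group. One bond forms, C5-C2, and one bond breaks, O9-C1. The reacting atoms form a ring of six atoms at the transition state, a chair.

The IAO charges on the labelled atoms, at B3LYP-D3(BJ)/def2-SVP, in e, each at the reactant end of the path, at the transition state and at the product end: C5 -0.18, -0.17, -0.10; C7 0.11, 0.16, 0.27; O9 -0.27, -0.38, -0.34; C1 -0.04, -0.10, -0.28; C6 -0.14, -0.16, -0.13; C2 -0.27, -0.20, -0.24.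

O9 is the ether oxygen of the drawing, placed between the allylic methylene group and the vinyl carbon, and it ends as the oxygen of the formyl group. In the calculation, among the labelled atoms O9 has become more negative by 0.11 e on the way to the transition state, more than any other.

Again reactant end, transition state, product end of the path: the Wiberg orders (IAO basis, at B3LYP-D3(BJ)/def2-SVP) of the bonds that change: C5-C2 0.00, 0.28, 0.98; O9-C1 0.91, 0.38, 0.00; C7-O9 1.16, 1.49, 1.97; C1-C6 1.03, 1.40, 1.97; C5-C7 1.70, 1.39, 0.95; C6-C2 1.97, 1.54, 1.03.

O9-C1 joins the ether oxygen to the allylic methylene carbon. C5-C2 joins the carbon that bears the nitro group to the terminal methylene carbon of the allyl group. By the computed orders, at the transition state O9-C1, which breaks, has gone through 59% of its change in bond order, the most among the bonds that form or break, and C5-C2, which forms, through 29%, the least.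

C5-C2 and O9-C1 make up 50% and 50% of the stretching of the two forming and breaking bonds in the transition state's imaginary mode (397i cm-1): about even shares.

Two of the changing bonds end at the oxygen O9, one to the allyl side and one to the vinyl side.

Reactant end of the path, transition state, product end: in that order, the sum of the Wiberg orders of the changing bonds that end at one atom: O9 (O9-C1 and C7-O9): 2.07, 1.87, 1.97, the transition state's the lowest of the three.

For the passage of the allyl group from oxygen to the nitro-bearing carbon the calculation gives a barrier of 31.3 kcal/mol in electronic energy above the reactant at its lowest located minimum at ωB97M-V/def2-TZVP//B3LYP-D3(BJ)/def2-SVP in the gas phase.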